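In `C[CH:3]([C:9](=O)[C:2]#N)[C:6](=O)O>>C[CH:3]=[C:9]=O.N#[C:2][C:6](=O)O`, the bond C6-C2 has to form, and C3-C6 and C9-C2 have to break. Its class: steps of two public data sets, computed anew, in which bonds between the same elements form, break and change their order in the same pattern.

The reactant `C[CH:3]([C:6](=O)O)[C:9](=O)[C:2]#N` is one open chain, a carboxylic acid that also holds a ketone carbonyl, with no ring anywhere in it. C3 is its branching carbon: it carries a methyl group, one hydrogen, the carboxyl carbon C6 and the carbonyl carbon C9. C6 carries a doubly bonded oxygen and a hydroxyl group. C9 carries a doubly bonded oxygen and the cyano carbon C2, whose triple bond to nitrogen is drawn the same on both sides of the arrow. As drawn, C2 and C6 stand three bonds apart, along the chain through C9 and C3. The reacting atoms are therefore C3, C9, C2 and C6, and at the saddle point they form a ring of four atoms. All the bonds that change join carbon to carbon. The methyl group, the hydrogen on C3, the oxygen on C9, and the two oxygens on C6 stay where they are drawn, and no hydrogen changes its partner. The reactant and both products are neutral as drawn, with no formal charge on any atom.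

The step ends in two molecules. In the methylketene `C[CH:3]=[C:9]=O`, the new feature is that C3-C9 rises to a double bond: C3 now bears the methyl group, the hydrogen and C9, and C9 bears C3 and its oxygen. In the cyanoformic acid `N#[C:2][C:6](=O)O`, the new bond is C6-C2, and C6 now bears the cyano group in the place of C3.

The geometries come from B3LYP-D3(BJ)/def2-SVP; the barriers, electronic energies in the gas phase, count from the minimum at the reactant end of the path. This step's barrier reads 72.3 kcal/mol at B3LYP/def2-SVP and 71.9 kcal/mol at B3LYP-D3(BJ)/def2-SVP, a move by -0.4 kcal/mol. Among the 413 steps of its class computed alike the median move is -0.5 kcal/mol; between -1.3 kcal/mol and +0.1 kcal/mol lie eight of ten: this step lies inside that span. Between B3LYP/def2-SVP and B3LYP-D3(BJ)/def2-SVP the class's median move is small, -0.5 kcal/mol: on a next step of this class computed alike it is the allowance that counts: 0.8 kcal/mol around the barrier at B3LYP/def2-SVP with the median added, as in eight of ten or more of these steps. For this step the sum is 71.8 kcal/mol and the barrier at B3LYP-D3(BJ)/def2-SVP 71.9 kcal/mol: 0.1 kcal/mol apart, within the allowance; with nothing added the two barriers lie 0.4 kcal/mol apart; this step is itself among the 413 steps counted.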